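Let us put on the board what the forecaster could see, and what not. It had the two reactants, `C[OH:8]` and `C=[CH2:4]`, the two products, `C=[CH:4][O:8]C` and `[H][H]`, and the list of bonds that change. It had no geometry of the saddle point and no energy.

We read the drawing ourselves. O8 carries a methyl group and H8. C4 is one carbon of the double bond and carries H4. In the products O8 is bonded to C4, and H8 is bonded to H4. Two bonds break, O8-H8 and C4-H4. Two bonds form, O8-C4 and H8-H4. The four reacting atoms H8, O8, C4 and H4 make a ring of four atoms at the transition state.

Now the forecaster's line of thought. The forecaster pictured all four changes in one motion through that ring. It reasoned that the two hydrogen atoms have only spherical orbitals to offer, so that overlap around the ring should be poor. The forecaster judged the methyl group and the remote methylene group to be spectators. On the energy side, the forecaster thought the bonds given up to be somewhat stronger than the bonds made, and it expected the barrier to be very high for both reasons. From the same balance of bonds the forecaster inferred a late transition state. H8-H4 should then stand close to its final length, only somewhat stretched. O8-C4 was expected to be elongated but clearly bonding.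

We turn to the saddle point itself, and the geometry comes before anything else. The calculation gives 1.16 Å for H8-H4 and 1.58 Å for O8-C4 and 1.50 Å for C4-H4 and 1.15 Å for O8-H8 at the transition state. Next to the lengths we want a measure of bonding, and for that we fix our terms: by bond order is meant the Wiberg bond order in the IAO basis, by charge the IAO charge, at B3LYP-D3(BJ)/def2-SVP on the data set's geometries. For the two forming bonds, the bond order of H8-H4 at the transition state, 0.29, is smaller than that of O8-C4, 0.71. For the two breaking bonds, the bond order of C4-H4 at the transition state, 0.43, and that of O8-H8, 0.48, are about the same. On the share of change in each forming bond: O8-C4 has made 67% of its change in bond order at the transition state, and H8-H4 has made 29% of its change in bond order. Over the whole ring, the four forming and breaking bonds have made 49% of their change in bond order on average, and the calculation gives a synchronicity of 0.84 at the transition state. The charges around the ring are worth a line on the board as well: the calculation finds H8 with a charge of 0.26 e at the transition state and H4 with a charge of -0.16 e.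

Now we need energies, and a convention for them: what follows is electronic energy at B3LYP-D3/TZVP in the gas phase wherever nothing else is named, with each barrier counted from the separate reactants, each as the data set optimised it on its own. The RGD1 data set gives the energies, at B3LYP-D3/TZVP; ours, on the set's geometries, are the bond orders and charges, at B3LYP-D3(BJ)/def2-SVP; the set assigned the saddle point to this reaction with a trained classifier, and it reports no path followed from it at a DFT level. For the forward direction the calculation gives a 92.6 kcal/mol barrier in electronic energy at B3LYP-D3/TZVP in the gas phase (above the separate reactants, each as the data set optimised it on its own). Between the two sides it gives a 12.8 kcal/mol reaction energy in electronic energy at B3LYP-D3/TZVP in the gas phase (between the molecules of the two sides, each as the data set optimised it on its own). For the way back there is a reverse barrier in electronic energy at B3LYP-D3/TZVP in the gas phase (above the separate products, each as the data set optimised it on its own) that comes to 79.8 kcal/mol.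

That leaves the four items to go through one at a time. On the height of the saddle point: the blind forecast of 92.0 kcal/mol for the barrier in electronic energy at B3LYP-D3/TZVP in the gas phase (above the separate reactants, each as the data set optimised it on its own) was 0.6 kcal/mol too low, which counts as a hit. On where the transition state stands between the two sides: the blind forecast that the transition state would be late does not hold: the transition state is central. On the bond between the two hydrogen atoms: the blind forecast of 1.00 Å for H8-H4 at the transition state was 0.16 Å too short. On the bond from oxygen to carbon: the forecast of 1.95 Å for O8-C4 was 0.37 Å too long.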